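`C[C@H:1]1[CH:5]=[C:4](C=O)[CH2:6][C:8]1=[O:2]`

Two bonds have to break in this step, C1-C8 and C6-C8, and C8 departs with O2 as carbon monoxide. C8-O2 rises to a triple bond, C1-C5 rises to a double bond, C4-C6 rises to a double bond, and C5-C4 drops to a single bond, leaving a diene behind. You can follow every atom in `C[C@H:1]1[CH:5]=[C:4](C=O)[CH2:6][C:8]1=[O:2]>>C/[CH:1]=[CH:5]/[C:4](C=O)=[CH2:6].[C-:8]#[O+:2]`. Look at the reactant `C[C@H]1C=C(C=O)CC1=O`: it is a five-membered ring.

Now make one change. Put a (trimethylsilyl)methyl group on C4 where the formyl group stood, and you have `C[C@@H:1]1[CH:5]=[C:4](C[Si](C)(C)C)[CH2:6][C:8]1=[O:2]`. Where does that group sit relative to the reacting atoms? C4 neither gains nor loses a bond as drawn, its bonds to C5 and C6 change order, and it stands next to C6, the atom that loses its bond to C8.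

What does this exchange do to the barrier? And how do the breaking bonds and the charges compare at the transition state? For the energies, barriers are counted from the reactant at its lowest located minimum; unless something else is named they are given in electronic energy, in the gas phase, at ωB97M-V/def2-TZVP//B3LYP-D3(BJ)/def2-SVP. In the calculation, going from the formyl member to the (trimethylsilyl)methyl member raises the barrier in electronic energy above the reactant at its lowest located minimum at ωB97M-V/def2-TZVP//B3LYP-D3(BJ)/def2-SVP in the gas phase by 1.6 kcal/mol, from 52.9 kcal/mol to 54.5 kcal/mol.

Now turn to the transition states, and for those you need one convention: bond orders are Wiberg bond orders in the IAO basis and charges are IAO charges, at B3LYP-D3(BJ)/def2-SVP. Where on the path do they stand? The transition state is central in both members.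

Take C6-C8, the bond that starts next to the changed group, and set it against C1-C8. Which of the two has come further? At the transition state of the formyl member, C1-C8 is further along than C6-C8, and C1-C8 and C6-C8 are about equally far along at the transition state of the (trimethylsilyl)methyl member. How evenly do they change? The synchronicity at the transition state of the formyl member, 0.79, is smaller than that at the transition state of the (trimethylsilyl)methyl member, 0.97. For the broader measures, the two members are about the same in the mean share of their change in bond order that the two breaking bonds have made and the charge on C1, all at the transition state.

And where does the step end? The reaction energy in electronic energy between the separate, relaxed molecules of the two sides at ωB97M-V/def2-TZVP//B3LYP-D3(BJ)/def2-SVP in the gas phase for the formyl member, 24.5 kcal/mol, and that for the (trimethylsilyl)methyl member, 24.2 kcal/mol, are about the same.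

What charge do the ends of C6-C8 carry? The charge on C8 at the transition state of the (trimethylsilyl)methyl member, 0.19 e, is more negative than that at the transition state of the formyl member, 0.22 e, and the charge on C6 at the transition state of the (trimethylsilyl)methyl member, -0.29 e, is more negative than that at the transition state of the formyl member, -0.25 e.

Does the charge on C6 go along with the barrier here?

In this pair the lower barrier in electronic energy above the reactant at its lowest located minimum at ωB97M-V/def2-TZVP//B3LYP-D3(BJ)/def2-SVP in the gas phase goes with the less negative charge on C6 at the transition state.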